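`C[N+:4](C)(C)[N-:2][C:1](=[O:9])[c:5]1cc(F)cc(F)c1`

C5-N2 has to be made, and C5-C1 and N2-N4 have to be broken, in `C[N+:4](C)(C)[N-:2][C:1](=[O:9])[c:5]1cc(F)cc(F)c1>>C[N:4](C)C.Fc1cc(F)c[c:5]([N:2]=[C:1]=[O:9])c1`.

The step drawn here, read from left to right, is a Curtius-type rearrangement of an N-acyl aminimide, the carbon group passing from the acyl carbon to nitrogen as the tertiary amine leaves.

The starting material `C[N+:4](C)(C)[N-:2][C:1](=[O:9])[c:5]1cc(F)cc(F)c1` is one overall neutral molecule with two formal charges on neighbouring atoms: N4 is positive and N2 is negative. N4 bears three methyl groups, and its fourth bond goes to N2. N2 has two bonds, one to N4 and one to C1, and carries no hydrogen. C1 is a carbonyl carbon, with a double bond to O9, a single bond to N2 and a single bond to C5. C5 belongs to a six-membered benzene ring. The ring carbons on either side of C5 bear hydrogen, the two carbons meta to C5 each bear a fluorine, and the carbon para to C5 bears hydrogen.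

The step takes one molecule to two. With N2-N4 broken, N4 stands in `CN(C)C`, trimethylamine, as a neutral nitrogen. The other product, `[O:9]=[C:1]=[N:2][c:5]1cc(F)cc(F)c1`, is an aryl isocyanate. New in it is the C5-N2 bond, which joins nitrogen to the ring, and C1-N2 rises to a double bond. N2 now bears C5 and C1 and has no formal charge. C1 now bears two double bonds, one to N2 and one to O9, and has no bond to any carbon.

One level throughout, B3LYP-D3(BJ)/def2-SVP, geometries and harmonic frequencies included; 298.15 K, an ideal gas at 1 atm; in this class one molecule passes through the saddle point; each barrier is taken from the reactant at its lowest located minimum.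

To the electronic barrier are added the changes in zero-point energy and thermal enthalpy and the entropy term, which is minus the temperature times the change in entropy.

This step's barrier: 37.0 kcal/mol in electronic energy, 31.2 kcal/mol in free energy; the correction is -5.8 kcal/mol.

A median correction of -5.8 kcal/mol comes from 33 counted steps of the class; the range -6.1 kcal/mol to -5.3 kcal/mol covers four of five; the step told here lies inside that range.

An estimate for a further step of the class: its electronic barrier with 5.8 kcal/mol taken off, give or take 0.5 kcal/mol; at least four counted steps in five bear that out.

On this step the rule predicts 31.2 kcal/mol, the calculation finds 31.2 kcal/mol, 0.0 kcal/mol away, inside the margin.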